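`O=[N+]([O-])/[C:3](=[CH:7]\COC[CH:9]=[CH2:6])[CH:1]=[CH2:8]`

A: Two bonds have to be made, C7-C9 and C8-C6, in `O=[N+]([O-])/[C:3](=[CH:7]\COC[CH:9]=[CH2:6])[CH:1]=[CH2:8]>>O=[N+]([O-])[C:3]1=[CH:1][CH2:8][CH2:6][C@H:9]2COC[C@@H:7]21`.

B: Walk me through the atoms that carry them.

A: C8, C1, C3 and C7 make up the conjugated diene, and C3 carries the nitro group. C9 and C6 are the alkene at the other end of the tether. From C7 the chain runs through a methylene, the ether oxygen and a second methylene to C9. C8 and C6 are both unsubstituted methylene ends, and C7 and C9 each carry one arm of the tether.

B: The other bonds of the diene and the alkene change as well.

A: C7-C3, C1-C8 and C9-C6 each drop to a single bond, and C3-C1 rises to a double bond. The nitro group stays on C3.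

B: And the rings?

A: As drawn, the product `O=[N+]([O-])[C:3]1=[CH:1][CH2:8][CH2:6][C@H:9]2COC[C@H:7]12` holds a six-membered carbocycle fused to a five-membered ring with the oxygen in it. C7 and C9 are the two carbons shared by those rings.

B: What class of step is that?

A: As drawn, from left to right, this step is an intramolecular Diels-Alder reaction.

B: Which energies and which bond orders do we count in?

A: Unless something else is named, barriers are counted from the minimum at the reactant end of the path and given in electronic energy, in the gas phase, at B3LYP-D3(BJ)/def2-SVP. By bond order is meant the Wiberg bond order in the IAO basis, by charge the IAO charge.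

B: Take the atom pairs, C7 with C9 and C8 with C6.

A: In the calculation, at 1% of the stretch of the path in which the bonds change, the electronic energy at B3LYP-D3(BJ)/def2-SVP in the gas phase is 7.7 kcal/mol above the minimum at the reactant end of the path, with C7-C9 at 2.59 Å (bond order 0.06), C8-C6 at 2.92 Å (0.05).

B: Where does the transition state lie?

A: The transition state comes at 48% of the stretch of the path in which the bonds change.

B: How high is the barrier?

A: The calculation finds a 15.8 kcal/mol barrier in electronic energy above the minimum at the reactant end of the path at B3LYP-D3(BJ)/def2-SVP in the gas phase. Beside it comes a 20.9 kcal/mol barrier in electronic energy above the minimum at the reactant end of the path at ωB97M-V/def2-TZVP//B3LYP-D3(BJ)/def2-SVP in the gas phase.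

B: How far have the two forming bonds changed at that saddle point?

A: The two forming bonds have made 34% of their change in bond order at the transition state, on average: by that measure (under 40% early, over 60% late) it is early; where it lies on the way, in per cent of the stretch, is another measure. The path runs in one stage.

B: Go on along the path with the same pairs of atoms, C7 with C9 and C8 with C6.

A: The calculation has it that at 99% of the stretch of the path in which the bonds change, the electronic energy at B3LYP-D3(BJ)/def2-SVP in the gas phase is 25.8 kcal/mol below the minimum at the reactant end of the path, with C7-C9 at 1.61 Å (bond order 0.92), C8-C6 at 1.71 Å (0.94). From the point at 99% of that stretch the energy has 15.7 kcal/mol yet to fall to the minimum at the product end of the path. The step as a whole carries a reaction energy of -41.5 kcal/mol in electronic energy between the minima at the two ends of the path at B3LYP-D3(BJ)/def2-SVP in the gas phase.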